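`C[NH:1][CH:3](C)[NH:7]C.[H]/[N:8]=[N:6]\[H]`

I start with what is drawn. C3 carries a methyl group, a hydrogen and two nitrogens, N1 and N7. N1 bears a methyl group and a hydrogen. N7 bears a methyl group and H7. In the other molecule N6 and N8 share a double bond, and each carries one hydrogen. I write the step down: `C[NH:1][CH:3](C)[NH:7]C.[H]/[N:8]=[N:6]\[H]>>C/[N:7]=[CH:3]/C.C[NH:1][NH:6][NH2:8]`. I read the changes off it. N8-H7 forms and N6-N1 forms. H7-N7 breaks and N1-C3 breaks. C3-N7 rises to a double bond. N6-N8 drops to a single bond. So N1, N6 and N8 end up as a chain of three nitrogens. The reacting atoms form a ring of six atoms: H7, N7, C3, N1, N6 and N8.

What should this cost? The forecaster reasoned that the step would be unfavourable. It thought that weak nitrogen-nitrogen single bonds would be the price of the chain. The forecaster guessed a barrier from that cost. The saddle point should lie late and should look like the products. The forecaster assumed that H7 would be shared by N7 and N8 at the saddle point. H7-N7 and N8-H7 should therefore change together. The forecaster pictured one saddle point and a path in two stages. Nitrogen-nitrogen bond formation would come first, and the carbon-nitrogen cleavage would finish only past the saddle point.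

Now I walk the path, and I fix my terms. Barriers are counted from the complex of the two partners; unless something else is named they are given in electronic energy, in the gas phase, at B3LYP-D3(BJ)/def2-SVP. I add one more term: by bond order is meant the Wiberg bond order in the IAO basis, by charge the IAO charge. I watch N6-N1 and N1-C3, with N8-H7 and H7-N7 beside them. At 25% of the stretch of the path in which the bonds change the electronic energy at B3LYP-D3(BJ)/def2-SVP in the gas phase is 27.4 kcal/mol above the complex of the two partners, with N8-H7 at 1.87 Å (bond order 0.08), N6-N1 at 2.12 Å (0.22), H7-N7 at 1.02 Å (0.83), N1-C3 at 1.65 Å (0.83).

Where does the transition state lie? The transition state comes at 61% of the stretch of the path in which the bonds change. As for its character, the blind forecast that the transition state would be late does not hold: judged by how far the bond changes have come, the transition state is central. How high does it stand? The saddle point stands at a 51.4 kcal/mol barrier in electronic energy above the complex of the two partners at B3LYP-D3(BJ)/def2-SVP in the gas phase. Beside it stands a 61.6 kcal/mol barrier in electronic energy above the complex of the two partners at ωB97M-V/def2-TZVP//B3LYP-D3(BJ)/def2-SVP in the gas phase. The blind forecast of 39.0 kcal/mol for the barrier in electronic energy above the complex of the two partners at B3LYP-D3(BJ)/def2-SVP in the gas phase lies 12.4 kcal/mol under the calculated value.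

Do H7-N7 and N8-H7 change in one motion? The blind forecast that the two bonds would change together along the path holds: along the path H7-N7 and N8-H7 change together. N8-H7 is half changed at 63% of the stretch of the path in which the bonds change, and H7-N7 is half changed at 63% of that stretch. Then I take N6-N1 and N1-C3. At the transition state, N6-N1 and N1-C3 are about equally far along. How many stages does the path have? The blind forecast that the path would run in two stages does not hold: the path has a single stage.

I turn to H7 and its two nitrogens, N7 and N8. At 75% of the stretch of the path in which the bonds change the electronic energy at B3LYP-D3(BJ)/def2-SVP in the gas phase is 36.2 kcal/mol above the complex of the two partners, with N8-H7 at 1.05 Å (bond order 0.75), N6-N1 at 1.68 Å (0.83), H7-N7 at 1.64 Å (0.15), N1-C3 at 2.14 Å (0.21). At 75% of that stretch the path is not yet at its end: the energy there lies 29.3 kcal/mol above the minimum at the product end of the path. The calculation gives a 6.9 kcal/mol reaction energy in electronic energy between the minima at the two ends of the path at B3LYP-D3(BJ)/def2-SVP in the gas phase.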